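`C[CH:8]=[N+:4]=[N-:5].c1coc([C:7]#[CH:2])n1>>C[C@H:8]1[N:4]=[N:5][C:7](c2ncco2)=[CH:2]1`

`[CH2:8]=[N+:4]=[N-:5].c1coc([C:7]#[CH:2])n1>>c1coc([C:7]2=[CH:2][CH2:8][N:4]=[N:5]2)n1`

Read from left to right, both reactions drawn here are of one class: each is a 1,3-dipolar cycloaddition of a diazo compound to an alkyne.

The single change between the two structures is the group on C8: a methyl group in the methyl member, a hydrogen in the hydrogen member. The diazo compound is diazoethane in the methyl member and diazomethane in the hydrogen member; each has the chain C8, N4, N5, with a formal positive charge on N4 and a formal negative charge on N5. The alkyne is the same in both: its inner carbon, C7, is bonded to an oxazole ring at the ring carbon between oxygen and nitrogen, and its outer carbon, C2, bears a hydrogen. In both reactions two bonds form, C8-C2 and N5-C7, and no bond breaks as drawn. C8-N4 drops to a single bond, and C2-C7 drops from a triple to a double bond. The changed group sits on a reacting atom: C8 is one end of the new bond to C2. Each product is a neutral ring of five atoms, C8, N4, N5, C7 and C2, with double bonds between N4 and N5 and between C7 and C2. The oxazole ring remains on C7. C8 is the saturated ring carbon: a methylene carbon in the product of the hydrogen member, and in that of the methyl member a stereocentre bearing the methyl group and one hydrogen.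

Two barriers that lie 1.0 kcal/mol or less apart count as too close to call; no structure is optimised anew for either level: the geometries are those of B3LYP-D3(BJ)/def2-SVP; for either member a barrier is the height above the separated molecules; the numbers compared are electronic energies in the gas phase.

At M06-2X/def2-TZVP the calculation gives 12.7 kcal/mol for the methyl member and 15.1 kcal/mol for the hydrogen member: the methyl member has the lower one, by 2.4 kcal/mol.

The methyl member comes to a barrier of 11.6 kcal/mol at ωB97M-V/def2-TZVP, the hydrogen member to one of 14.3 kcal/mol; the gap is 2.7 kcal/mol, and the lower barrier is the methyl member's.

Going from M06-2X/def2-TZVP to ωB97M-V/def2-TZVP, the barrier of the methyl member moves by -1.1 kcal/mol, that of the hydrogen member by -0.8 kcal/mol; the gap between the two, counted as the hydrogen member's barrier less the methyl member's, changes from +2.4 kcal/mol to +2.7 kcal/mol, by 0.3 kcal/mol.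

For the 329 pairs counted in this class, which 315 reactions make up, the sizes of the moves have these medians: 1.7 kcal/mol for a barrier, 0.2 kcal/mol for a gap; for eight of ten gaps the move is 0.5 kcal/mol or less; counted over the 252 pairs whose gap is called at M06-2X/def2-TZVP: the same order at ωB97M-V/def2-TZVP in 239, the other order in none, too close to call in 13; the count holds this pair too.

When a further pair of the class is taken up, carry the gap over from M06-2X/def2-TZVP to ωB97M-V/def2-TZVP unchanged and allow 0.5 kcal/mol, which covers eight cases of ten; against a gap's 0.2 kcal/mol, a barrier's own median move is 1.7 kcal/mol: twice as much or more; the 0.5 kcal/mol comes from the spread of the gaps' moves and holds nothing of the error of either level.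

With 0.3 kcal/mol, the move of this pair's gap lies within the 0.5 kcal/mol that eight of ten keep; and the order stands: the lower barrier is the methyl member's at M06-2X/def2-TZVP and at ωB97M-V/def2-TZVP.

How often such an estimate holds was counted on some computed cases of the class; for further cases it may hold less often.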